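`F[C:7]([CH:5]=[CH2:4])=[CH2:2].Fc1cccc(C[CH:3]=[O:8])c1`

The new bonds to make are C2-C3 and C4-O8, in `F[C:7]([CH:5]=[CH2:4])=[CH2:2].Fc1cccc(C[CH:3]=[O:8])c1>>Fc1cccc(C[C@@H:3]2[CH2:2][C:7](F)=[CH:5][CH2:4][O:8]2)c1`. As drawn, from left to right, this step is a hetero-Diels-Alder reaction of a diene with a heterodienophile. C3 is the aldehyde carbon and O8 its oxygen, while C2 and C4 are the two methylene ends of the diene. Nothing else gets a new partner. On the drawn structures the rest is a shuffle of double bonds. C2-C7 drops to a single bond, C5-C4 drops to a single bond, and C3-O8 drops to a single bond. C7-C5 rises to a double bond. The fluorine stays on C7, so the new double bond in the product carries it, and the fluorinated benzyl group stays on C3. Follow the atoms round and the product ring reads C3, C2, C7, C5, C4, O8, a six-membered ring with one oxygen in it.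

That settles the atoms. What I want from a calculation is the cost of the step. The structures behind the numbers are the saddle point and the minima on both sides, all optimised at B3LYP-D3(BJ)/def2-SVP. At the saddle point the reacting atoms form a ring of six atoms, and the shape is endo. How high is the barrier to that saddle point? How much energy comes back over the whole step? And how far does each number differ when the level changes while the structures stay put?

The setting, unless another is named: electronic energy, B3LYP-D3(BJ)/def2-SVP, the gas phase, with a barrier measured from the separated molecules. Starting at the level that found the geometry, the step faces a barrier of 16.3 kcal/mol at B3LYP-D3(BJ)/def2-SVP in the gas phase, in electronic energy, above the separated molecules. The whole step comes out at a -28.2 kcal/mol reaction energy at B3LYP-D3(BJ)/def2-SVP in the gas phase, in electronic energy, between the separate, relaxed molecules of the two sides.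

A first single point on the same structures gives a barrier of 22.4 kcal/mol at ωB97M-V/def2-TZVP//B3LYP-D3(BJ)/def2-SVP in the gas phase, in electronic energy, above the separated molecules. Going from B3LYP-D3(BJ)/def2-SVP to ωB97M-V/def2-TZVP//B3LYP-D3(BJ)/def2-SVP, in electronic energy in the gas phase, raises the barrier, counted from the separated molecules, by 6.1 kcal/mol. For the whole step, this single point has a -28.6 kcal/mol reaction energy at ωB97M-V/def2-TZVP//B3LYP-D3(BJ)/def2-SVP in the gas phase, in electronic energy, between the separate, relaxed molecules of the two sides. The second single point brings a barrier of 22.3 kcal/mol at ωB97X-D/6-311+G(d,p)//B3LYP-D3(BJ)/def2-SVP in the gas phase, in electronic energy, above the separated molecules. Going from B3LYP-D3(BJ)/def2-SVP to ωB97X-D/6-311+G(d,p)//B3LYP-D3(BJ)/def2-SVP, in electronic energy in the gas phase, raises the barrier, counted from the separated molecules, by 6.0 kcal/mol. Its figure for the whole step is a -28.0 kcal/mol reaction energy at ωB97X-D/6-311+G(d,p)//B3LYP-D3(BJ)/def2-SVP in the gas phase, in electronic energy, between the separate, relaxed molecules of the two sides.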